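What becomes of the bicyclic reactant of this step, and where on the path to its products does the saddle point lie? At the reactant end of the path, before any bond has started to change, the atoms stand as on the left of this reaction: `COC(=O)[C@@H]1[C@@H](C(C)=O)[C@@H:3]2[N:4]=[N:8][C@H:9]1[CH:2]=[N:5]2>>COC(=O)[C@@H]1[C@@H](C(C)=O)[CH:3]=[N:5][CH:2]=[CH:9]1.[N:8]#[N:4]`. As drawn, from left to right, this step is a retro-Diels-Alder loss of dinitrogen from the bicyclic adduct of an azine and an alkene.

The reactant is best read from its two bridgehead carbons, C3 and C9. Three bridges of two atoms each run between them. One bridge is the pair of nitrogens N4 and N8, joined by a double bond, with N4 on C3 and N8 on C9. Another is the pair C2 and N5, also joined by a double bond, with N5 on C3 and C2 on C9. The remaining bridge consists of two saturated ring carbons. Any two bridges close a six-membered ring with C3 and C9, so the reactant holds three such rings.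

Of the atoms named so far, C2, C3 and C9 each carry one hydrogen, while N4, N5 and N8 carry nothing beyond their ring bonds. The substituents stand one bond away from the bridgeheads: the saturated carbon next to C3 bears an acetyl group, and the saturated carbon next to C9 bears a methyl ester group.

Two bonds break, C9-N8 and N4-C3. Both are single bonds from a bridgehead to the nitrogen bridge. Their loss frees N4 and N8 as dinitrogen, `[N:8]#[N:4]`, and N8-N4 rises to a triple bond. The other product is `COC(=O)[C@@H]1[C@@H](C(C)=O)[CH:3]=[N:5][CH:2]=[CH:9]1`, a single six-membered ring with one nitrogen, N5. Going round it, the atoms are C3, N5, C2 and C9, then the two saturated carbons. In this ring C3-N5 rises to a double bond, C9-C2 rises to a double bond, and N5-C2 drops to a single bond. The acetyl group and the methyl ester group stay on their saturated carbons, now with C3 and C9 as the ring neighbours of those carbons, each of them still bearing its hydrogen.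

How far a bond has come means the share that it has made of its change in Wiberg bond order between the path's two ends; energies are electronic, at B3LYP-D3(BJ)/def2-SVP, in the gas phase, counted from the minimum at the reactant end of the path. The barrier comes to 7.4 kcal/mol, the reaction energy to -33.4 kcal/mol. The saddle point in numbers: C9-N8 1.87 Å (bond order 0.56) and N4-C3 1.78 Å (bond order 0.60). On the mean the two breaking bonds have come 38% of their way at the saddle point; the 376 steps of its class computed alike show a median of 39%, eight of ten between 36% and 42%: this step lies inside that span. Up to a reaction energy of -35.3 kcal/mol, their median, these steps make up the more downhill half, with saddle points at a median of 38%; the other half at 39%: within a point of each other: in this class the two halves do not part; this step is of the less downhill half. Beside two other classes computed alike, from the most downhill on, each with its median reaction energy and the median of how far the bonds have come at its saddle points: this step's own class, 376 steps: -35.3 kcal/mol, 39%; 68 steps of the kind a 1,3-dipolar cycloaddition of a nitrone to a nitrile: -16.6 kcal/mol, 40%; 495 steps of the kind a cheletropic loss of sulfur dioxide from a 3-sulfolene to a diene: +1.0 kcal/mol, 54%. Eight of ten or more of the steps of this step's class keep within 3 points of its median; allow for as much on a next step of the class. At the more reliable ωB97M-V/def2-TZVP the median reaction energy for the cheletropic loss of sulfur dioxide from a 3-sulfolene to a diene would be about +14 kcal/mol in place of +1.0 kcal/mol.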